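`CC(C)(C)[C:3](C(=[OH+])[C:8](F)=[CH2:9])=[CH2:6]`

Which bonds change in this step, what sits at its reacting atoms, and how high is its barrier? A tert-butyl group sits on C3, a fluorine sits on C8, and both C3 and C8 are bonded to one central carbon, which carries the protonated oxygen. The reaction as drawn is `CC(C)(C)[C:3](C(=[OH+])[C:8](F)=[CH2:9])=[CH2:6]>>CC(C)(C)[C:3]1=C(O)[C+:8](F)[CH2:9][CH2:6]1`. The step drawn here, read from left to right, is a Nazarov cyclisation.

The reactant is a protonated divinyl ketone. Its central carbon is double-bonded to an oxygen that bears one hydrogen and the formal positive charge, and it holds two alkenyl arms. In one arm, C3 carries the tert-butyl group and is double-bonded to the methylene end C6. In the other arm, C8 carries the fluorine and is double-bonded to the methylene end C9. Neither C3 nor C8 bears a hydrogen, while C6 and C9 each bear two.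

The two methylene ends are the atoms that meet: C9-C6 forms. The step breaks no bond as drawn. C9-C8 drops to a single bond, and C3-C6 drops to a single bond. The bonds of the tert-butyl group and the carbon-fluorine bond stay as drawn, and each side carries one formal positive charge.

The product is a five-membered carbocycle. Its new bond C9-C6 links two methylene groups. C8 now bears the fluorine and the formal positive charge. The oxygen is a neutral hydroxyl group on the central carbon, and that carbon is now double-bonded to C3, which still bears the tert-butyl group.

Barriers from the reactant at its lowest located minimum, in electronic energy, in the gas phase, on geometries optimised at B3LYP-D3(BJ)/def2-SVP. -0.5 kcal/mol: by so much this step's barrier moves from B3LYP/def2-SVP, 13.5 kcal/mol, to B3LYP-D3(BJ)/def2-SVP, 13.0 kcal/mol. The class's own record, 73 steps computed alike: a median move of -1.5 kcal/mol, eight of ten from -2.3 kcal/mol to -0.6 kcal/mol: this step lies over the upper end of that span. For a next step of this class computed alike: add the class's median to the barrier at B3LYP/def2-SVP and allow for 0.9 kcal/mol: in eight of ten or more of these steps the sum lay that near the barrier at B3LYP-D3(BJ)/def2-SVP. For this step the sum did not come within the allowance: 12.0 kcal/mol, 1.0 kcal/mol from its barrier at B3LYP-D3(BJ)/def2-SVP; taken as it is, the barrier at B3LYP/def2-SVP misses that at B3LYP-D3(BJ)/def2-SVP by 0.5 kcal/mol; this step is itself among the 73 steps counted.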